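What could the forecaster see? It had the structures, the bonds that change, the level and the medium. It had no number from the calculation. I begin where it began, with the drawing. The reaction as drawn is `C[CH2:7][OH:3].COC(OC)[C:4](C(F)(F)F)=[O:6]>>C[CH:7]=[O:3].COC(OC)[C@H:4](C(F)(F)F)[OH:6]`. The step drawn here, read from left to right, is an uncatalysed transfer of two hydrogens from an alcohol to a carbonyl group. Partner A is `C[CH2:7][OH:3]`, which bears O3, H3, H7 and C7, and partner B is `COC(OC)[C:4](=[O:6])C(F)(F)F`, which bears C4 and O6.

I read the changes off the labels. H7 sits on C7 and ends on C4. H3 sits on O3 and ends on O6. So two bonds form, H7-C4 and H3-O6, and two break, H7-C7 and O3-H3. C7-O3 rises to a double bond. C4-O6 drops to a single bond. C4 carries the trifluoromethyl group on one side. On the other side it carries a carbon with two methoxy groups.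

Now the forecaster's reasoning. The forecaster pictured H7 moving as a hydride and H3 moving as a proton. The forecaster reasoned that the trifluoromethyl group would make C4 far more electrophilic than an ordinary ketone carbon. It thought the neighbouring acetal carbon would add further withdrawal. The barrier should then lie beneath that of a plain ketone. The forecaster argued that two hydrogens moving with no metal or acid to organize them should still cost energy. It guessed a barrier from these two arguments. For the geometry, a proton passing between two oxygens was expected to stand roughly symmetric at the saddle point. The forecaster expected H7-C7 to be clearly stretched there. The forecaster judged the transfer to be moderately downhill and strongly synchronous. From this it expected a central transition state.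

I turn to the calculation. Is there one clean saddle point? The optimised structure has a single imaginary frequency of 1180i cm-1.

How high is the climb? Unless something else is named, barriers are counted from the separated molecules and given in electronic energy, in the gas phase, at ωB97M-V/def2-TZVP//B3LYP-D3(BJ)/def2-SVP. First comes a 9.6 kcal/mol barrier at B3LYP-D3(BJ)/def2-SVP in the gas phase, in electronic energy, above the separated molecules. Then I take a 20.0 kcal/mol barrier at ωB97M-V/def2-TZVP//B3LYP-D3(BJ)/def2-SVP in the gas phase, in electronic energy, above the separated molecules. The blind forecast of 30.0 kcal/mol for the barrier in electronic energy above the separated molecules at ωB97M-V/def2-TZVP//B3LYP-D3(BJ)/def2-SVP in the gas phase lies 10.0 kcal/mol over the calculated value. The step as a whole comes to a reaction energy of -11.1 kcal/mol at ωB97M-V/def2-TZVP//B3LYP-D3(BJ)/def2-SVP in the gas phase, in electronic energy, between the separate, relaxed molecules of the two sides.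

What goes into the climb? The bill opens with 38.2 kcal/mol of electronic energy to distort partner A into its transition-state shape at B3LYP-D3(BJ)/def2-SVP in the gas phase. Partner B needs 15.7 kcal/mol of electronic energy to distort partner B into its transition-state shape at B3LYP-D3(BJ)/def2-SVP in the gas phase. Against these stands an electronic interaction energy of -44.2 kcal/mol between the two distorted partners at the transition state at B3LYP-D3(BJ)/def2-SVP in the gas phase.

Now the atoms, one hydrogen at a time. I take H3. Around O3 the path has an O3-H3 distance of 0.97 Å at the reactant end of the path and an O3-H3 distance of 1.11 Å at the transition state. Around O6 it has an H3-O6 distance of 0.98 Å at the product end of the path and an H3-O6 distance of 1.30 Å at the transition state. The forecast of 1.20 Å for H3-O6 is 0.10 Å shorter than the calculated value and counts as a hit.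

Then H7. Around C4 the path has an H7-C4 distance of 1.11 Å at the product end of the path and an H7-C4 distance of 1.31 Å at the transition state. Around C7 it has an H7-C7 distance of 1.11 Å at the reactant end of the path and an H7-C7 distance of 1.36 Å at the transition state. The forecast of 1.35 Å for H7-C7 is 0.01 Å shorter than the calculated value and counts as a hit.

Lengths alone leave one question open. Where on the path does the saddle point stand? I need bond orders and charges for that. By bond order is meant the Wiberg bond order in the IAO basis, by charge the IAO charge, at B3LYP-D3(BJ)/def2-SVP. Partner A has given up 0.31 e of charge at the transition state, and partner B has taken up 0.31 e of charge at the transition state. The two hydrogens' bonds come next. H7-C4 has made 52% of its change in bond order at the transition state, and H7-C7 has made 54% of its change in bond order. H3-O6 has made 40% of its change in bond order, and O3-H3 has made 40% of its change in bond order. On average the four forming and breaking bonds stand at 47% of their change in bond order. The blind forecast that the transition state would be central holds: the transition state is central.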